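`CC[C:5]1=[CH:4][S:3][C:2](C)(C)[CH:6]=[CH:9]1>>CC/[C:5]([CH:4]=[S:3])=[CH:9]/[CH:6]=[C:2](C)C`

`C[C:2]1(C)[CH:6]=[CH:9][C:5](c2cccc(F)c2)=[CH:4][S:3]1>>C[C:2](C)=[CH:6]/[CH:9]=[C:5](/c1cccc(F)c1)[CH:4]=[S:3]`

One class holds both reactions shown: taken from left to right as drawn, either one is a six-electron ring opening of a 2H-thiopyran, in which the bond from sulfur to the saturated ring carbon breaks, to an open-chain thiocarbonyl compound with a cis middle double bond.

One group separates the two structures: C5 carries an ethyl group in the ethyl member and a 3-fluorophenyl group in the 3-fluorophenyl member. On the left-hand side of each reaction stands a six-membered ring of S3, C4, C5, C9, C6 and C2, with two methyl groups on C2. On the right-hand side the ring is gone, and an open chain runs from S3 through C4, C5, C9 and C6 to C2, with the sulfur at one end and the two methyl groups at the other.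

The bond changes are the same in both members. S3-C2 breaks, and no new pair of atoms is joined. S3-C4 rises to a double bond, C2-C6 rises to a double bond and C9-C5 rises to a double bond. C6-C9 drops to a single bond and C5-C4 drops to a single bond.

C5 is itself one of the atoms whose bonds change, so the varied group stands on such an atom on both sides. It is bonded there to C4 and C9 alike, as a ring carbon on the left and a chain carbon on the right. C4 lies between C5 and S3, while C9 and C6 lie between C5 and C2. The fluorine of the 3-fluorophenyl group is further off, on the ring carbon meta to the one bonded to C5.

Lower means further towards the negative; at 1.0 kcal/mol or less apart, two reaction energies are too close to call; only the level changes; the reaction energies stay electronic and in the gas phase; either member's reaction energy is a difference between the reactant and the product, each at its lowest located minimum: right-hand side less left-hand side; the same structures, those optimised at B3LYP-D3(BJ)/def2-SVP, are used at both levels.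

At B3LYP-D3(BJ)/def2-SVP, 10.5 kcal/mol is computed as the reaction energy of the ethyl member, 13.6 kcal/mol as that of the 3-fluorophenyl member; the difference comes to 3.1 kcal/mol, and the lower value belongs to the ethyl member.

At B3LYP-D3(BJ)/def2-TZVP the ethyl member shows a reaction energy of 10.3 kcal/mol, the 3-fluorophenyl member one of 13.0 kcal/mol; the ethyl member's reaction energy is the lower of the two, by 2.7 kcal/mol.

Subtracting the ethyl member's reaction energy from the 3-fluorophenyl member's gives the energy of a formal exchange: the 3-fluorophenyl member's reaction forwards, the ethyl member's backwards.

Putting B3LYP-D3(BJ)/def2-TZVP in place of B3LYP-D3(BJ)/def2-SVP shifts the ethyl member's reaction energy by -0.2 kcal/mol and the 3-fluorophenyl member's by -0.6 kcal/mol; the difference reads +3.1 kcal/mol at B3LYP-D3(BJ)/def2-SVP and +2.7 kcal/mol at B3LYP-D3(BJ)/def2-TZVP and so changes by 0.4 kcal/mol.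

In this class, where 263 pairs of 242 reactions are counted, one reaction energy shifts by 0.6 kcal/mol and a pair's difference by 0.4 kcal/mol (median sizes); in eight pairs out of ten the difference changes by 0.7 kcal/mol at most; for the 222 pairs that can be ranked at B3LYP-D3(BJ)/def2-SVP, the ranking at B3LYP-D3(BJ)/def2-TZVP is the same in 216, reversed in none and too close to call in 6; that count includes this pair.

In the case of one more pair from this class, take the difference as it stands at B3LYP-D3(BJ)/def2-SVP and use that value at B3LYP-D3(BJ)/def2-TZVP: eight pairs out of ten stay within 0.7 kcal/mol; the lower member stays the lower in 216 of 222 pairs that can be ranked; one reaction energy alone shifts by 0.6 kcal/mol in the median, more than the 0.4 kcal/mol of a difference but short of double; the accuracy of either level is not what these counts test.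

Carried over unchanged, this pair's difference would be off by 0.4 kcal/mol, within the 0.7 kcal/mol allowed; at B3LYP-D3(BJ)/def2-SVP as at B3LYP-D3(BJ)/def2-TZVP, the lower reaction energy belongs to the ethyl member.

How often such an estimate holds was counted on some computed cases of the class; for further cases it may hold less often.

On the same geometries the more reliable ωB97M-V/def2-TZVP gives reaction energies of +17.5 kcal/mol for the ethyl member and +19.8 kcal/mol for the 3-fluorophenyl member.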